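In the step `C[C@:2]1(C2CCC2)[CH2:7][O:3][C:1]1=O>>C[C:2](C1CCC1)=[C:1]=O.[CH2:7]=[O:3]`, which bonds change between the labelled atoms, and what barrier does the calculation give for it? As drawn, from left to right, this step is a [2+2] cycloreversion of a beta-lactone to a ketene and a carbonyl compound.

Two bonds have to be broken, C2-C7 and O3-C1. The two bonds that have to be made already exist as single bonds between the same atoms: C2-C1 rises to a double bond, and C7-O3 rises to a double bond. No pair of atoms that starts apart becomes bonded.

The reactant holds a four-membered lactone ring made of C1, C2, C7 and O3. C1 is the carbonyl carbon of the ring: it bears the exocyclic oxygen and is bonded to O3 and C2. O3 is the ring oxygen, bonded to C1 and C7. C7 is a methylene carbon, bonded to O3 and C2. C2 is a quaternary stereocentre: beside its bonds to C1 and C7 it bears a methyl group and a cyclobutyl group. The bonds of the cyclobutyl ring are untouched, and so are the bonds that join the methyl and cyclobutyl groups to C2.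

The two bonds that break lie on opposite sides of the lactone ring. Each ring atom keeps one ring neighbour and parts from the other: C1 stays on C2, and O3 stays on C7. Two molecules result: a ketene, in which C2 bears the methyl and cyclobutyl groups and is a stereocentre no longer, while C1 bears the oxygen it held as a carbonyl carbon; and formaldehyde, in which C7 bears its two hydrogens.

On geometries from B3LYP-D3(BJ)/def2-SVP throughout: electronic energies in the gas phase, with barriers from the reactant at its lowest located minimum. At M06-2X/def2-TZVP this step's barrier is 64.7 kcal/mol, at ωB97M-V/def2-TZVP 65.2 kcal/mol: a move by +0.5 kcal/mol. Eight of ten of the 161 steps of its class computed alike show a move between +0.1 kcal/mol and +1.6 kcal/mol, with a median of +0.7 kcal/mol: this step lies inside that span. What to allow for on a next step of this class computed alike: 0.9 kcal/mol around the barrier at M06-2X/def2-TZVP with the class's median added, as in eight of ten or more of these steps. This step's own sum, 65.4 kcal/mol, misses its barrier at ωB97M-V/def2-TZVP by 0.2 kcal/mol: within the allowance.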